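`CC(C)(C)[N+:2](=[CH2:4])[O-:3].N#C[C:6]#[C:5]C#N`

Notes to self on what "the barrier" means for this cycloaddition. The reacting atoms N2, O3, C4, C5 and C6 make up a ring of five atoms at the transition state. The partners are `CC(C)(C)[N+:2](=[CH2:4])[O-:3]` and `N#C[C:6]#[C:5]C#N`, and the product is `CC(C)(C)[N:2]1[CH2:4][C:6](C#N)=[C:5](C#N)[O:3]1`. C4-C6 forms and O3-C5 forms, two new bonds that close the ring. C4-N2 drops to a single bond. C6-C5 starts as a triple bond in the drawing and is a double bond in the product. N2 carries a tert-butyl group, and C5 and C6 each carry a cyano group.

How high is the saddle point, and which number do I quote when somebody asks? Convention for these notes: the level is ωB97M-V/def2-TZVP//B3LYP-D3(BJ)/def2-SVP in the gas phase and the energies are given in electronic energy, unless something else is named; a barrier is counted from the separated molecules. With that fixed, the calculation gives a barrier in electronic energy above the separated molecules at ωB97M-V/def2-TZVP//B3LYP-D3(BJ)/def2-SVP in the gas phase that comes to 2.8 kcal/mol.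

Now the kinds of energy. With the vibrational ground level included I get a barrier in electronic energy with zero-point energy above the separated molecules at ωB97M-V/def2-TZVP//B3LYP-D3(BJ)/def2-SVP in the gas phase that comes to 3.9 kcal/mol. Next in line stands a barrier in enthalpy above the separated molecules at ωB97M-V/def2-TZVP//B3LYP-D3(BJ)/def2-SVP in the gas phase that comes to 3.3 kcal/mol. The free-energy entry is a barrier in free energy (harmonic, 1 atm) above the separated molecules at ωB97M-V/def2-TZVP//B3LYP-D3(BJ)/def2-SVP in the gas phase that comes to 14.6 kcal/mol. What do the soft vibrations do to it? Treating them differently yields a barrier in free energy (low modes after Grimme, 1 atm) above the separated molecules at ωB97M-V/def2-TZVP//B3LYP-D3(BJ)/def2-SVP in the gas phase that comes to 15.4 kcal/mol.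

Then the standard state. For a dissolved species the standard state is a fixed reference concentration of one mole per litre, where the gas convention uses a fixed reference pressure. On that footing the harmonic value is a barrier in free energy (harmonic, 1 M) above the separated molecules at ωB97M-V/def2-TZVP//B3LYP-D3(BJ)/def2-SVP in the gas phase that comes to 12.7 kcal/mol. The companion with the soft-mode treatment is a barrier in free energy (low modes after Grimme, 1 M) above the separated molecules at ωB97M-V/def2-TZVP//B3LYP-D3(BJ)/def2-SVP in the gas phase that comes to 13.5 kcal/mol.

Second thing to pin down: from where do I count? The two partners form a complex on the way to the saddle point, and that complex is a starting point of its own. From there the computed value is a barrier in electronic energy above the complex of the two partners at ωB97M-V/def2-TZVP//B3LYP-D3(BJ)/def2-SVP in the gas phase that comes to 9.9 kcal/mol. In free energy the same zero has a barrier in free energy (harmonic, 1 M) above the complex of the two partners at ωB97M-V/def2-TZVP//B3LYP-D3(BJ)/def2-SVP in the gas phase that comes to 12.3 kcal/mol. How far apart do the two zeros lie at the level of the geometries? There, counted from the complex of the two partners the barrier in electronic energy at B3LYP-D3(BJ)/def2-SVP in the gas phase is 9.1 kcal/mol higher than counted from the separated molecules. One caution: in a basis of this size each partner borrows the other's basis functions once the two are close, which lowers the complex and the transition state by a few kcal/mol against the separated molecules (basis-set superposition).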